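The bonds to make and break are named by their atom labels in the drawn step `C1CC([C:8](C2CCC2)=[O+:9][O-:7])C1.[OH2:2]>>C1CC([C:8](C2CCC2)([O:9][OH:7])[OH:2])C1`. As drawn, from left to right, this step is an addition of the O-H bond of a single water or alcohol molecule across a carbonyl oxide, computed in the gas phase.

The left side has two separate molecules. One is the carbonyl oxide `[O-:7][O+:9]=[C:8](C1CCC1)C1CCC1`. Its carbon C8 has a double bond to O9, and two cyclobutyl groups sit on C8. O9 bears a formal positive charge, and the end oxygen O7 bears a formal negative charge. The other molecule is water, `[OH2:2]`, with O2 as its oxygen and H2 as the hydrogen that changes partners.

The right side has one neutral molecule, `[OH:7][O:9][C:8]([OH:2])(C1CCC1)C1CCC1`, with no formal charges on O9 or O7. Two new bonds appear in it. C8-O2 forms between the water oxygen and the carbon of the carbonyl oxide, and O7-H2 forms at the end oxygen. One bond is gone: O2-H2 breaks, which takes H2 away from the water oxygen. C8-O9 drops to a single bond. C8 is a doubly bonded carbon on the left and a saturated carbon on the right. On the product side it bears a hydroxy group through O2 and a hydroperoxy group through O9, and that group ends in O7 and H2.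

Everything here is at B3LYP-D3(BJ)/def2-SVP in the gas phase, the geometries and harmonic frequencies too; each reaction energy is the difference between the separate, relaxed molecules of the two sides: what the product side has, less what the reactant side has; in this class two molecules become one. The correction of this step is +4.7 kcal/mol: its reaction energy is -45.5 kcal/mol in electronic energy and -40.8 kcal/mol with zero-point energy. Joining two molecules into one turns part of their free motion into vibrations; each vibration holds zero-point energy even at absolute zero, and the product side carries more of that energy. For the 22,029 computed steps of whatever class in which two molecules become one, the largest with 28 non-hydrogen atoms, the median of the corrections is +4.5 kcal/mol and four in five fall between +3.4 kcal/mol and +5.6 kcal/mol; for a step whose class is not counted, that gives: electronic reaction energy plus 4.5 kcal/mol, margin 1.1 kcal/mol. That count is mostly of cycloadditions, though, and a whole class of any kind can lie outside its margin. Among 95 counted steps of this class the median correction is +3.7 kcal/mol; +2.9 kcal/mol to +4.9 kcal/mol holds four in five; this step lies inside that range. The reaction energy with zero-point energy of a further step of this class is estimated by its electronic reaction energy plus 3.7 kcal/mol, the margin being 1.2 kcal/mol (how far that range reaches from its median); such a margin covers the correction alone and says nothing of how accurate either reaction energy is. Here the rule by the count of molecules yields -41.0 kcal/mol and the calculation -40.8 kcal/mol: a gap of 0.2 kcal/mol, inside that rule's margin of 1.1 kcal/mol. The class's rule yields -45.5 kcal/mol plus 3.7 kcal/mol, that is -41.8 kcal/mol, and leaves 1.0 kcal/mol to the computed -40.8 kcal/mol: inside the class's margin of 1.2 kcal/mol; of the two the rule by the count of molecules lands nearer.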